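`[CH:4]#[N+:5][NH-:3].Fc1ccccc1[C:7]#[CH:1]`

Five atoms make up the ring in which the bonds change: C4, N5 and N3 from one partner, C7 and C1 from the other. The reaction as drawn is `[CH:4]#[N+:5][NH-:3].Fc1ccccc1[C:7]#[CH:1]>>Fc1ccccc1-[c:7]1[nH:3][n:5][cH:4][cH:1]1`.

In `[CH:4]#[N+:5][NH-:3]` a chain of three atoms runs from C4 through N5 to N3. C4 carries one hydrogen and is joined to N5 by a triple bond. N5 bears the formal positive charge, and N3 bears the formal negative charge and one hydrogen. In `[CH:1]#[C:7]c1ccccc1F` a triple bond joins C7 to C1. C1 is the terminal carbon with its hydrogen, and C7 carries the benzene ring, whose fluorine stands on the carbon next to the one bonded to C7.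

The step drawn here, read from left to right, is a 1,3-dipolar cycloaddition of a nitrile imine to an alkyne.

Two bonds form, C4-C1 and N3-C7, and they close the ring of the drawn product `Fc1ccccc1-[c:7]1[cH:1][cH:4][n:5][nH:3]1`. In that ring C7 holds the fluorinated benzene ring and stands next to N3, which keeps its hydrogen. N5 lies between N3 and C4 and carries no hydrogen. The formal charges on N5 and N3 are gone from the drawing.

From here on, the level is B3LYP-D3(BJ)/def2-SVP in the gas phase, the energies are given in electronic energy and a barrier is counted from the complex of the two partners, unless something else is named. Throughout, bond orders are Wiberg bond orders in the IAO basis.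

How high is the barrier to joining the two partners? The calculation gives a barrier of 11.4 kcal/mol in electronic energy above the complex of the two partners at B3LYP-D3(BJ)/def2-SVP in the gas phase. Beside it stands a barrier of 12.8 kcal/mol in electronic energy above the complex of the two partners at ωB97M-V/def2-TZVP//B3LYP-D3(BJ)/def2-SVP in the gas phase.

Where does the transition state lie on the stretch in which the bonds change? 19% of the stretch of the path in which the bonds change lies before the transition state.

And how far have the two forming bonds come there, taken on average? The two forming bonds have made 15% of their change in bond order at the transition state, on average: by that measure (under 40% early, over 60% late) it is early; where it lies on the way, in per cent of the stretch, is another measure.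

The path has a single stage.

Now look at the atom pairs C4 and C1, and N3 and C7, beyond the transition state: once 25% of the stretch of the path in which the bonds change lies behind, the electronic energy at B3LYP-D3(BJ)/def2-SVP in the gas phase has come to 10.9 kcal/mol above the complex of the two partners; C4-C1 measures 2.23 Å (bond order 0.32), N3-C7 measures 2.45 Å (0.22).

The same two pairs, C4 with C1 and N3 with C7, stand as follows at the close of the stretch: once 97% of that stretch lies behind, the energy has come to -89.4 kcal/mol; C4-C1 measures 1.44 Å (bond order 1.28), N3-C7 measures 1.49 Å (1.13).

The point at 97% of that stretch is not the path's end: its energy stands 15.3 kcal/mol above the minimum at the product end of the path. The whole step comes out with a -104.7 kcal/mol reaction energy in electronic energy between the minima at the two ends of the path at B3LYP-D3(BJ)/def2-SVP in the gas phase.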